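Which bonds change in `Fc1c(F)c(F)c([C:8]([CH:5]=[C:1]=[O:7])=[O:6])c(F)c1F.C[C:4]#[C:3]C>>C[c:4]1[o:6][c:8](-c2c(F)c(F)c(F)c(F)c2F)[cH:5][c:1](=[O:7])[c:3]1C`, and what barrier does this step have? Two bonds have to be made, O6-C4 and C1-C3, and none has to be broken outright. As drawn, from left to right, this step is a [4+2] cycloaddition of an alpha-oxoketene with an alkyne to a 4H-pyran-4-one.

In the ketene partner, C8 carries the ketone oxygen O6 by a double bond and a pentafluorophenyl ring by a single bond. C8 is joined by a single bond to C5, which bears one hydrogen and is double-bonded to C1. C1 is the ketene carbon, with two cumulated double bonds, one to C5 and one to O7. The other molecule is an alkyne: C3 and C4 are joined by a triple bond, and each bears a methyl group and no hydrogen.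

The chain O6, C8, C5, C1 has O6 and C1 as its two ends, and these ends attach to the two alkyne carbons: O6 to C4 and C1 to C3. Within the chain, O6-C8 drops to a single bond, C8-C5 rises to a double bond and C5-C1 drops to a single bond. In the alkyne part, C4-C3 drops from a triple to a double bond.

The product has a new six-membered ring of one oxygen and five carbons, closed by O6-C4 and C1-C3. O6 is now the ring oxygen between C8 and C4, and C1 is a ring carbonyl carbon bearing O7. C3 and C4 each keep their methyl group, C8 keeps the pentafluorophenyl ring and C5 its hydrogen.

The geometries come from B3LYP-D3(BJ)/def2-SVP; the barriers, electronic energies in the gas phase, count from the separated molecules. From B3LYP-D3(BJ)/def2-SVP to B3LYP-D3(BJ)/def2-TZVP this step's barrier goes from 11.8 kcal/mol to 14.7 kcal/mol: by +2.9 kcal/mol. Among the 47 steps of its class computed alike the median move is +3.4 kcal/mol; between +2.9 kcal/mol and +4.1 kcal/mol lie eight of ten: this step lies at the lower edge of that span. A next step of this class computed alike: its barrier at B3LYP-D3(BJ)/def2-SVP plus the class's median, give or take 0.7 kcal/mol, is what to expect at B3LYP-D3(BJ)/def2-TZVP: it held in eight of ten or more of these steps. Tried on this step: 15.2 kcal/mol expected, 14.7 kcal/mol found at B3LYP-D3(BJ)/def2-TZVP: off by 0.5 kcal/mol, inside the allowance.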